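The forecaster could see the drawn structures and which bonds change, and it could see none of the calculation's numbers. The step as drawn, with labels on the reacting atoms, is `c1(CNC(NC[c:11]2[c:8](Cl)[cH:2][c:1]([O:7][CH2:10][CH:9]=[CH2:4])c(c2)OC)=S)ccc(cc1)C(C)(C)C>>[CH2:4]([C@@H:2]1[C:8](Cl)=[C:11](C=C(OC)[C:1]1=[O:7])CNC(=S)NCc1ccc(cc1)C(C)(C)C)[CH:9]=[CH2:10]`. The step is a Claisen shift of an allyl aryl ether.

In the reactant the allyl chain hangs from O7 through C10, and C9 and C4 carry its double bond. O7 sits on the ring carbon C1. Next to C1 stands C2, a ring carbon with one hydrogen, and next to C2 stands C8, which bears the chlorine. C8 is joined to C11, which carries the thiourea arm. In the product C4 is bonded to C2, and C10 and O7 are no longer bonded. C2 holds a hydrogen and the allyl chain there. So C4-C2 forms and C10-O7 breaks. O7-C1 becomes a double bond, C9-C10 becomes double, and C4-C9 turns into a single bond.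

From these structures the forecaster reasoned that the ring gives up its benzene-type bonding in this step. It expected that loss to set the height of the barrier. The methoxy group next to the ether oxygen should weaken C10-O7 slightly, and the forecaster thought that might lower the barrier a little. The chlorine on C8 should have only a small inductive effect. The forecaster judged the thiourea arm a spectator. The forecaster concluded that these groups should shift the barrier only slightly. For the transition state the forecaster reasoned that the ring should resist the change. It expected the carbon-oxygen bond to be strongly stretched for that reason. The forecaster pictured the allyl and aryloxy fragments as loosely joined, and it expected C4-C2 to remain long.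

Now the calculation. Behind both energies and geometries stands the neural network potential OrbMol v2. Throughout, energies are gas-phase electronic energy, measured from the minimum on the reactant side. The two sides of the step are set apart by a 6.4 kcal/mol reaction energy from start to end of the path. What does the step cost? It comes to a barrier of 35.3 kcal/mol. The blind forecast of 35.0 kcal/mol for the barrier turned out 0.3 kcal/mol too low. The path was followed from a single initial conformer.

Next, the bonds at the saddle point. Wiberg bond orders stem from GFN2-xTB. For the two bonds drawn as forming and breaking, the transition state has a C4-C2 bond order of 0.35 in the transition structure and a C10-O7 bond order of 0.34. Around the ring the calculation gives a C1-C2 bond order of 1.21, a C2-C8 bond order of 1.24 and a C8-C11 bond order of 1.52. The oxygen and the allyl chain come with an O7-C1 bond order of 1.43, a C9-C10 bond order of 1.47 and a C4-C9 bond order of 1.47.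

Take the carbon-oxygen bond. The optimised reactant has C10-O7 of length 1.44 Å at the path's start, and the transition state has C10-O7 at 2.04 Å at the saddle point. The forecast of 2.20 Å for C10-O7 was 0.16 Å too long.

Now the new carbon-carbon bond. The product carries a C4-C2 length of 1.56 Å at the end of the path, and the transition state carries C4-C2 at 2.15 Å in the transition structure. The forecast of 2.35 Å for C4-C2 turned out 0.20 Å too long. The potential approximates ωB97M-V with def2-TZVPD. A correction fitted to DFT on steps of this kind lowered the energy of the saddle point by three tenths of a kcal/mol.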